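You start from the bonds that have to be made and broken, and the labels in `COc1cccc([S@@:3](=[O:7])[S:9][CH:1](C)C)c1>>COc1cccc([S:3][OH:7])c1.C[C:1](C)=[S:9]` name them: H1-O7, H1-C1 and S9-S3.

The step drawn here, read from left to right, is a syn elimination of a thiosulfinate over five centres, giving a thiocarbonyl compound and a sulfenic acid.

What is the starting molecule? It is `COc1cccc([S@@:3](=[O:7])[S:9][CH:1](C)C)c1`, a benzene ring with a methoxy group and, meta to it, S3. That sulfur carries a double bond to O7 and a single bond to S9, and it has a stereo mark as drawn. What hangs on S9? C1 does, and C1 bears two methyl groups and H1.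

Now the right-hand side, where you find two molecules. One is `COc1cccc([S:3][OH:7])c1`, the sulfenic acid, whose S3 stands on the methoxy-bearing ring and has no stereo mark. The other is `C[C:1](C)=[S:9]`, the thiocarbonyl compound, with two methyl groups on C1.

Which bond is new? H1-O7 forms: H1 passes from C1 to O7. Which bonds are gone? H1-C1 breaks, and S9-S3 breaks, which puts S3 and S9 in separate molecules. Meanwhile C1-S9 rises to a double bond, and S3-O7 drops to a single bond. Which atoms react? S3, O7, H1, C1 and S9 do, and at the transition state they form a ring of five atoms.

Each reaction energy is taken between the separate, relaxed molecules of the two sides; the energies are electronic, in the gas phase; the geometries come from B3LYP-D3(BJ)/def2-SVP and stay the same at both levels.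

For this step the calculation gives a reaction energy of 12.2 kcal/mol at B3LYP-D3(BJ)/def2-SVP and of 19.4 kcal/mol at B3LYP-D3(BJ)/def2-TZVP: a shift of +7.2 kcal/mol.

For this class (96 counted steps), the same change of level shifts the reaction energy by +7.0 kcal/mol in the median, by +5.5 kcal/mol to +8.2 kcal/mol in eight of ten; this step, not one of those counted, lies inside that span.

For a further step of this class, the estimate of the reaction energy at B3LYP-D3(BJ)/def2-TZVP is the value at B3LYP-D3(BJ)/def2-SVP plus 7.0 kcal/mol, with a margin of 1.5 kcal/mol, that span's farthest reach from its median; what the margin covers is the shift's spread among the counted steps, not the error of either level.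

Applied to this step, the rule turns 12.2 kcal/mol into 19.2 kcal/mol (plus 7.0 kcal/mol); at B3LYP-D3(BJ)/def2-TZVP the calculation gives 19.4 kcal/mol, a gap of 0.2 kcal/mol, inside the margin; the rule aside, 7.2 kcal/mol separates the value at B3LYP-D3(BJ)/def2-SVP from the value at B3LYP-D3(BJ)/def2-TZVP.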